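At the saddle point of this ring closure, how much of the one new bond already exists? The step is drawn as `C[C:6](=[CH2:8])[C:5](CC#N)=[N+:1]=[N-:3]>>C[C:6]1=[C:5](CC#N)[N:1]=[N:3][CH2:8]1`. The step drawn here, read from left to right, is a 1,5-electrocyclisation of a vinyldiazo compound to a 3H-pyrazole.

In the open chain, C5 carries the cyanomethyl group and the two-nitrogen unit, with N1 bound to C5 and N3 at the end of the chain. N1 bears a formal positive charge and N3 a formal negative one. C6 carries a methyl group and is doubly bonded to C8, a methylene carbon with two hydrogens and no other substituent. Joining C8 to N3 closes a ring of five atoms: C8, C6, C5, N1 and N3. C8-N3 is the one bond that forms, and the product carries no formal charges. In the same step C6-C5 rises to a double bond, and C8-C6 and C5-N1 each drop to a single bond. The methyl group stays on C6, next to C8, and the cyanomethyl group stays on C5, next to N1.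

How wide is the gap between C8 and N3 at the saddle point, and what does it close to? The calculation has C8-N3 measuring 2.21 Å at the transition state, against C8-N3 measuring 1.46 Å at the product end of the path. The path runs in one stage, and the optimised saddle point has a single imaginary frequency of 513i cm-1.

How far has the bonding moved by then? Here, by bond order is meant the Wiberg bond order in the IAO basis, by charge the IAO charge, at B3LYP-D3(BJ)/def2-SVP. The forming bond shows a C8-N3 bond order of 0.44 at the transition state. Around the rest of the ring the optimised structure has a C6-C5 bond order of 1.36, a C8-C6 bond order of 1.44 and an N1-N3 bond order of 2.09. C8-N3 stands at 39% of its change in bond order. This is an early transition state.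

Do the atomic charges at the two ends of the new bond shift as they approach, given the formal negative charge drawn on N3? The optimised structures have C8 with a charge of -0.34 e at the reactant end of the path and C8 with a charge of -0.34 e at the transition state. For the nitrogen end they have N3 with a charge of -0.11 e at the reactant end of the path and N3 with a charge of -0.09 e at the transition state.

How high is the climb to this point, and where does the step end? In what comes now, the level is ωB97M-V/def2-TZVP//B3LYP-D3(BJ)/def2-SVP in the gas phase, the energies are given in electronic energy and a barrier is counted from the minimum at the reactant end of the path, unless something else is named. The climb comes out as a barrier of 23.7 kcal/mol in electronic energy above the minimum at the reactant end of the path at ωB97M-V/def2-TZVP//B3LYP-D3(BJ)/def2-SVP in the gas phase. The path closes with a reaction energy of -18.3 kcal/mol in electronic energy between the minima at the two ends of the path at ωB97M-V/def2-TZVP//B3LYP-D3(BJ)/def2-SVP in the gas phase.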